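Let us begin at the board with what the forecaster could see: the structures on both sides, the list of bonds that change, the level and the medium. What it could not see was any result, so it had no energy, no distance and no bond order from the calculation. We have the same drawing in front of us, and we put it up in full: `COC(=O)[C:6]1=[C:5](c2ccccc2F)[CH2:8][C:9](=O)[O:3][CH2:7]1>>COC(=O)[C:6]([C:5](c1ccccc1F)=[CH2:8])=[CH2:7].O=[C:9]=[O:3]`

As drawn, from left to right, this step is a retro-hetero-Diels-Alder loss of carbon dioxide from a 3,6-dihydro-2-pyranone to a diene.

Let us read the drawing slowly before anyone reaches for an energy. The oxygen-bearing ring of the reactant has six atoms. Walking round it, we go from O3 to the carbonyl carbon C9, on to the methylene carbon C8, then to C5 and C6, then to the methylene carbon C7, and so back to O3. C5 carries the fluorophenyl group, C6 carries the methyl ester group, and the ring double bond joins those two atoms. Two bonds break, C8-C9 and C7-O3. C5-C6 drops to a single bond, while C8-C5 and C6-C7 each rise to a double bond, and O3-C9 rises to a double bond as well. On the right of the arrow, C7 and C8 are the methylene ends of the diene, and O3 and C9 have gone off in carbon dioxide.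

Now the forecaster's line of thought, told briefly. The forecaster reasoned that breaking two single bonds in one step would demand strong heating. It expected the ester group and the fluorophenyl group to ease the barrier somewhat through conjugation with the forming diene. It also expected the release of a small fragment to help the free energy a little. The forecaster concluded with one firm figure for the free energy barrier.

The two breaking bonds should stretch unequally. The forecaster argued that C7-O3 would be the weaker and more polar of the two. It expected that bond to stretch further than C8-C9, with both far beyond their equilibrium lengths. The forecaster concluded that the new double bonds would be largely formed at the saddle point and that it would lie on the product side of the path.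

So we turn to the calculation, and we fix our convention on the board: what follows is free energy (harmonic, 1 M) at ωB97M-V/def2-TZVP on geometries from B3LYP-D3(BJ)/def2-SVP in the gas phase wherever nothing else is named, with each barrier counted from the minimum at the reactant end of the path. Across the whole step we have a reaction energy in free energy (harmonic, 1 M) between the minima at the two ends of the path at ωB97M-V/def2-TZVP//B3LYP-D3(BJ)/def2-SVP in the gas phase that comes to -6.7 kcal/mol. How high is the climb on the way there? The computed answer is a barrier of 42.1 kcal/mol in free energy (harmonic, 1 M) above the minimum at the reactant end of the path at ωB97M-V/def2-TZVP//B3LYP-D3(BJ)/def2-SVP in the gas phase. The blind forecast of 35.0 kcal/mol for the barrier in free energy (harmonic, 1 M) above the minimum at the reactant end of the path at ωB97M-V/def2-TZVP//B3LYP-D3(BJ)/def2-SVP in the gas phase was 7.1 kcal/mol too low.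

Next comes the geometry, beginning with the carbon-carbon bond that opens. The path starts from a C8-C9 distance of 1.52 Å at the reactant end of the path, and the saddle point has a C8-C9 distance of 1.76 Å at the transition state. The forecast of 2.12 Å for C8-C9 was 0.36 Å too long.

We do the same for the carbon-oxygen bond of the ring. Here the optimised structures give a C7-O3 distance of 1.43 Å at the reactant end of the path and then a C7-O3 distance of 2.23 Å at the transition state. The forecast of 2.30 Å for C7-O3 was 0.07 Å too long, which counts as a hit.

Lengths alone leave the progress of each bond open, so we bring in a second measure: by bond order is meant the Wiberg bond order in the IAO basis, by charge the IAO charge, at B3LYP-D3(BJ)/def2-SVP. At the saddle point the two breaking bonds carry a bond order of 0.62 for C8-C9 at the transition state and a bond order of 0.25 for C7-O3. The remaining ring bonds carry a bond order of 1.27 for C8-C5, a bond order of 1.51 for C6-C7 and a bond order of 1.53 for O3-C9. To these we add a bond order of 1.27 for C5-C6.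

What about the atoms of the departing fragment? O3 starts with a charge of -0.33 e on O3 at the reactant end of the path and reaches a charge of -0.44 e on O3 at the transition state. For its partner the pair is a charge of 0.52 e on C9 at the reactant end of the path and a charge of 0.54 e on C9 at the transition state.

How do the bonds run along the path? Along the path the bonds change in one stage, and along the path C8-C9 lags behind C7-O3. The calculation assigns a synchronicity of 0.66 at the transition state.

Where on the path, then, does the saddle point stand? C8-C9 has made 36% of its change in bond order at the transition state, and C7-O3 has made 73% of its change in bond order. On average the two breaking bonds stand at 54% of their change in bond order. The blind forecast that the transition state would be late does not hold: the transition state is central.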